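Look at the reactant with me, `[H]/N=[C:4](\C)[CH:8](C)[N:7](C)[OH:1]`, and read what sits where. C8 is a carbon with one hydrogen and a methyl group; on one side it is bonded to C4, the imine carbon, which carries a methyl group of its own and the doubly bonded nitrogen with its hydrogen. On the other side C8 is bonded to N7, and N7 bears a methyl group and the hydroxyl oxygen O1.

Now look at the product, `[H]/N=[C:4](\C)[N:7](C)[CH:8](C)[OH:1]`. What has changed? The imine carbon now sits on nitrogen and the hydroxyl group now sits on carbon. You can read the bonds off directly: C8-C4 breaks and N7-O1 breaks, while N7-C4 forms and C8-O1 forms. The C8-N7 bond is drawn the same on both sides, so the two neighbours have traded their substituents across it.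

What does that mean for the saddle point? The reacting atoms O1, N7, C8 and C4 form a ring of four atoms there. The saddle point and the minima on both sides of it were optimised at B3LYP-D3(BJ)/def2-SVP; every other level you will meet below is a single point on those geometries.

Here are the questions to keep open. How high is the barrier for such a double exchange? And how far does the number differ when you go from the level of the geometries to another one?

You need a convention before any energy is said: barriers are counted from the minimum at the reactant end of the path; unless something else is named they are given in electronic energy, in the gas phase, at B3LYP-D3(BJ)/def2-SVP.

Take the shifts before the barriers themselves, beginning with the same basis set. Set against B3LYP-D3(BJ)/def2-SVP, B3LYP/def2-SVP//B3LYP-D3(BJ)/def2-SVP moves the barrier, counted from the minimum at the reactant end of the path, by 0.1 kcal/mol, which counts as about the same, both in electronic energy in the gas phase. Next in line is the first of the two levels with another basis set. Set against B3LYP-D3(BJ)/def2-SVP, M06-2X/def2-TZVP//B3LYP-D3(BJ)/def2-SVP moves the barrier, counted from the minimum at the reactant end of the path, by 0.5 kcal/mol, which counts as about the same, both in electronic energy in the gas phase.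

And the barriers themselves, in the same order of levels, with one further level at the end? As the calculation has it, the barrier in electronic energy above the minimum at the reactant end of the path in the gas phase, always with the saddle point and the minima on both sides as optimised at B3LYP-D3(BJ)/def2-SVP, comes to 66.6 kcal/mol at B3LYP-D3(BJ)/def2-SVP, 66.5 kcal/mol at B3LYP/def2-SVP, 66.1 kcal/mol at M06-2X/def2-TZVP and 67.6 kcal/mol at ωB97M-V/def2-TZVP.

What about the way from one minimum to the other? For the level of the geometries, the calculation finds a -39.6 kcal/mol reaction energy in electronic energy between the minima at the two ends of the path at B3LYP-D3(BJ)/def2-SVP in the gas phase. Next comes a -40.1 kcal/mol reaction energy in electronic energy between the minima at the two ends of the path at B3LYP/def2-SVP//B3LYP-D3(BJ)/def2-SVP in the gas phase. Then you have a -39.5 kcal/mol reaction energy in electronic energy between the minima at the two ends of the path at M06-2X/def2-TZVP//B3LYP-D3(BJ)/def2-SVP in the gas phase. The closing entry of the series is a -38.5 kcal/mol reaction energy in electronic energy between the minima at the two ends of the path at ωB97M-V/def2-TZVP//B3LYP-D3(BJ)/def2-SVP in the gas phase.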